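`O=[C:1]([CH:8]=[N+:4]=[N-:2])[CH2:6]Cc1c(F)c(F)c(F)c(F)c1F>>[N:2]#[N:4].O=[C:1]=[CH:8][CH2:6]Cc1c(F)c(F)c(F)c(F)c1F`

`O=[C:1]([CH:8]=[N+:4]=[N-:2])[CH2:6]CC1CCC1>>[N:2]#[N:4].O=[C:1]=[CH:8][CH2:6]CC1CCC1`

Taken from left to right as drawn, each of the two reactions is a Wolff rearrangement.

One group is swapped between the two structures: the pentafluorophenyl member carries a pentafluorophenyl group where the cyclobutyl member carries a cyclobutyl group. The first group is a six-membered carbon ring with fluorine on five of its carbons, and the second is a four-membered carbon ring. Each is joined to the chain through one ring carbon.

The left-hand side of each reaction is one molecule. Its chain runs from the group through an unlabelled methylene carbon to C6, then to the carbonyl carbon C1, then to C8, which carries the diazo unit of N4 and N2. The right-hand side is two molecules: a nitrogen molecule made of N4 and N2, and a ketene with its oxygen on C1.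

In both reactions the right-hand side has one new bond, C6-C8. Two bonds of the left-hand side are gone, C6-C1 and C8-N4. C1-C8 rises to a double bond, and N4-N2, drawn double on the left-hand side, is drawn triple on the right-hand side.

On the left-hand side, the unlabelled methylene carbon stands between the changed group and C6. On the right-hand side it stands in the same place, with C6 now bonded to C8. On each side the group sits further off, two bonds from C6.

Neither the kind of energy nor the level changes: each number is an electronic reaction energy at B3LYP-D3(BJ)/def2-SVP; reactants and products keep their gas-phase structures, and the solvent model is applied to these in a single-point calculation; a reaction energy is, for both members, the difference between the separate, relaxed molecules of the two sides, left-hand side subtracted from right-hand side; which member has the lower, that is the more negative, reaction energy is said only for differences above 1.0 kcal/mol.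

The pentafluorophenyl member has a reaction energy of -22.4 kcal/mol in the gas phase, the cyclobutyl member one of -21.4 kcal/mol: too close to call, the difference being 1.0 kcal/mol.

In a conductor-like polarizable continuum model of toluene, -20.9 kcal/mol is computed as the reaction energy of the pentafluorophenyl member, -19.8 kcal/mol as that of the cyclobutyl member; the two differ by 1.1 kcal/mol, with the pentafluorophenyl member the lower.

The cyclobutyl member's reaction energy less the pentafluorophenyl member's equals the energy of an exchange on paper, in which the cyclobutyl member's reaction runs forwards and the pentafluorophenyl member's backwards.

Putting the conductor-like model of toluene in place of the gas phase shifts the pentafluorophenyl member's reaction energy by +1.5 kcal/mol and the cyclobutyl member's by +1.6 kcal/mol; the difference was +1.0 kcal/mol and becomes +1.1 kcal/mol: a change of 0.1 kcal/mol.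

For 135 counted pairs from 108 reactions of the class, one reaction energy shifts by 1.4 kcal/mol and a pair's difference by 0.3 kcal/mol (median sizes); in eight pairs out of ten the difference changes by 0.6 kcal/mol at most; for the 63 pairs that can be ranked in the gas phase, the ranking in the conductor-like model of toluene is the same in 58, reversed in none and too close to call in 5; the pairs counted for the class include this pair.

In the case of one more pair from this class, the difference in the gas phase serves as the estimate in the conductor-like model of toluene, to within 0.6 kcal/mol eight times out of ten; the ranking is kept in 58 of 63 ranked pairs; single reaction energies are shifted at least twice as much, 1.4 kcal/mol against 0.3 kcal/mol in the median; whether the continuum model is right in itself, these counts do not say.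

In this pair the difference changes by 0.1 kcal/mol, within the rule's 0.6 kcal/mol; and a ranking is possible in the conductor-like model of toluene (the pentafluorophenyl member lower) but not in the gas phase.

How often such an estimate holds was counted on some computed cases of the class; for further cases it may hold less often.

On the same geometries the more reliable ωB97M-V/def2-TZVP gives gas-phase reaction energies of -33.5 kcal/mol for the pentafluorophenyl member and -32.3 kcal/mol for the cyclobutyl member.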